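A: Start with the bonds. In `C[C:1](N)([NH:2][CH:4]=[O:7])[CH3:9]` three bonds break: C4-H4, C1-C9 and N2-C4. One new bond, C9-H4, forms. The formyl hydrogen H4 goes over to the methyl carbon C9, and the molecule comes apart into three fragments: `[C-]#[O+]`, `[H]/N=C(/C)N` and `C`.

B: And the remaining two bonds on your list?

A: C1-N2 is drawn single in the reactant and rises to a double bond in the amidine. C4-O7 is drawn double in the formamide and triple in the carbon monoxide that leaves.

B: What does the saddle point look like?

A: Five of the six named atoms form a ring there. O7 hangs on C4, so the C4-O7 bond lies outside that ring.

B: Then to the energies. What convention do we use?

A: Here the level is B3LYP-D3(BJ)/def2-SVP in the gas phase and the energies are given in electronic energy, unless something else is named; a barrier is counted from the minimum at the reactant end of the path. The saddle point and the minima on both sides were optimised once; the other two levels are single points on those structures.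

B: So the open questions are these. What does each of the other two levels do to the barrier, in which direction and by how much? And how high is the barrier in each case?

A: The shifts come ahead of the barriers. For the one level, going from B3LYP-D3(BJ)/def2-SVP to M06-2X/def2-TZVP//B3LYP-D3(BJ)/def2-SVP, in electronic energy in the gas phase, raises the barrier, counted from the minimum at the reactant end of the path, by 7.1 kcal/mol.

B: And for the other?

A: There, going from B3LYP-D3(BJ)/def2-SVP to ωB97M-V/def2-TZVP//B3LYP-D3(BJ)/def2-SVP, in electronic energy in the gas phase, raises the barrier, counted from the minimum at the reactant end of the path, by 7.2 kcal/mol.

B: Now the barriers themselves, in the same order of levels.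

A: For this saddle point, keeping the structures of the saddle point and of the minima on both sides as B3LYP-D3(BJ)/def2-SVP gave them, the barrier in electronic energy above the minimum at the reactant end of the path in the gas phase is 81.9 kcal/mol at B3LYP-D3(BJ)/def2-SVP, 89.0 kcal/mol at M06-2X/def2-TZVP and 89.0 kcal/mol at ωB97M-V/def2-TZVP.

B: What about the energy between the two ends of the path? Take the level of the geometry to begin with.

A: The calculation finds a 21.8 kcal/mol reaction energy in electronic energy between the minima at the two ends of the path at B3LYP-D3(BJ)/def2-SVP in the gas phase.

B: And the single points?

A: Next comes a 17.7 kcal/mol reaction energy in electronic energy between the minima at the two ends of the path at M06-2X/def2-TZVP//B3LYP-D3(BJ)/def2-SVP in the gas phase. The remaining value is a 16.1 kcal/mol reaction energy in electronic energy between the minima at the two ends of the path at ωB97M-V/def2-TZVP//B3LYP-D3(BJ)/def2-SVP in the gas phase.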